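`N#C[C@H:9]([C:1]#[CH:6])[OH:5]`

What does this step do to the molecule, and how high is its barrier? As drawn, a hydroxyl group and a cyano group sit on C9, right next to the alkyne carbon C1, in `N#C[C@H:9]([C:1]#[CH:6])[OH:5]>>N#C[CH:9]=[C:1]=[CH:6][OH:5]`. The bonds that change in this step: a carbon-oxygen bond forms, a carbon-oxygen bond breaks, a carbon-carbon single bond becomes a double bond and a carbon-carbon triple bond becomes a double bond; the members of its class, steps that start from one molecule, drawn from two public data sets and recomputed here, share this pattern. For the class it counts which bonds change and which of them share an atom, nothing else in the molecule; no member has more than 8 non-hydrogen atoms.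

The reactant is a small chain with C9 as its stereocentre. C9 carries four different groups: its hydrogen, the hydroxyl oxygen O5, the cyano group and the alkyne. C1 and C6 are the two alkyne carbons: C1 is bonded to C9, and C6 ends the chain with one hydrogen. The reacting atoms are O5 and the three chain carbons C9, C1 and C6. O5-C9 breaks and O5-C6 forms, which places the hydroxyl group at the other end of the chain. C1-C6 drops from a triple to a double bond, and C9-C1 rises to a double bond. At the saddle point O5, C9, C1 and C6 form a ring of four atoms. The product is an allene: C1 is new as the centre of two double bonds, C9 now bears the cyano group and one hydrogen, and C6 bears the hydroxyl group and one hydrogen.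

Measured from the minimum at the reactant end of the path, the two barriers share one level, B3LYP-D3(BJ)/def2-SVP in the gas phase, which also gave geometries and harmonic frequencies; in this class one molecule passes through the saddle point. The energy that vibrations keep at absolute zero, the zero-point energy, differs between starting point and saddle point: that difference is added to the electronic barrier. In electronic energy the barrier is 67.3 kcal/mol, with zero-point energy 65.6 kcal/mol: this step's correction comes to -1.7 kcal/mol. The class is counted over 33 steps: their median correction is -1.7 kcal/mol, and four in five of them fall between -2.1 kcal/mol and -1.5 kcal/mol; the step told here lies inside that range. For a further step of the class: its electronic barrier less 1.7 kcal/mol, margin 0.4 kcal/mol: enough in at least four of five counted steps. Here: 67.3 kcal/mol less 1.7 kcal/mol leaves 65.6 kcal/mol, against 65.6 kcal/mol computed: 0.0 kcal/mol apart, inside the margin.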